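Student: What happens to the bonds in `C[N-:1][N+:2]#[C:3]C(F)(F)F.CC[C:8](C1CC1)=[O:7]>>CC[C@@:8]1(C2CC2)[N:1](C)[N:2]=[C:3](C(F)(F)F)[O:7]1`, and how high is the barrier for this step?

Tutor: Two bonds have to form, C3-O7 and N1-C8. The O7-C8 double bond drops to a single bond, and C3-N2, drawn triple on the left, is drawn double on the right. As drawn, from left to right, this step is a 1,3-dipolar cycloaddition of a nitrile imine to a carbonyl group. Partner A is `C[N-:1][N+:2]#[C:3]C(F)(F)F`, which bears N1, N2 and C3, and partner B is `CC[C:8](=[O:7])C1CC1`, which bears O7 and C8.

Now look at what sits on these atoms. N1 carries a methyl group and the formal negative charge, N2 carries the formal positive charge, and C3 carries the trifluoromethyl group. C8 carries an ethyl group and a cyclopropyl ring. The new bonds C3-O7 and N1-C8 close a ring of five atoms: N1, N2, C3, O7 and C8.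

That leaves several open questions. How long are the new bonds at the transition state, and how far has each come? Does one partner hand charge to the other? What does it cost to bend each partner into shape? Where does the step end?

Take the lengths. The transition state has 1.93 Å for C3-O7 and 2.37 Å for N1-C8 at the transition state. For comparison, take C3-O7 measuring 1.36 Å at the product end of the path and N1-C8 measuring 1.49 Å.

To say how far each bond has come, we need bond orders. Charges are IAO charges and bond orders are Wiberg bond orders in the IAO basis, at B3LYP-D3(BJ)/def2-SVP. For the new bonds, the bond order of C3-O7 at the transition state, 0.33, is larger than that of N1-C8, 0.20. The two forming bonds have made 26% of their change in bond order on average at the transition state, and the transition state is early. The path runs in one stage. The bonds already drawn in the partners stand at a bond order of 1.87 for C3-N2 at the transition state, a bond order of 1.53 for O7-C8 and a bond order of 1.52 for N1-N2.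

Which way does charge go? Partner B has given up 0.04 e of charge at the transition state, and partner A has taken up 0.04 e of charge at the transition state. The frontier orbitals speak to the same question: the gap from the HOMO of partner A to the LUMO of partner B at B3LYP-D3(BJ)/def2-SVP, 6.6 eV, is larger than the gap from the HOMO of partner B to the LUMO of partner A at B3LYP-D3(BJ)/def2-SVP, 5.4 eV.

Now the energies. The level is ωB97M-V/def2-TZVP//B3LYP-D3(BJ)/def2-SVP in the gas phase, the energies are given in enthalpy and a barrier is counted from the complex of the two partners, unless something else is named. How high is the climb? The calculation gives a barrier that comes to 14.7 kcal/mol in enthalpy above the complex of the two partners at ωB97M-V/def2-TZVP//B3LYP-D3(BJ)/def2-SVP in the gas phase.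

What does the bending cost each partner? The electronic distortion energy of partner B at B3LYP-D3(BJ)/def2-SVP in the gas phase, 5.4 kcal/mol, is smaller than that of partner A, 18.4 kcal/mol. The 18.4 kcal/mol of electronic energy to distort partner A, the 5.4 kcal/mol of electronic energy to distort partner B and the electronic interaction energy of -18.0 kcal/mol between them add up to the barrier of 5.8 kcal/mol in electronic energy above the separated molecules at B3LYP-D3(BJ)/def2-SVP in the gas phase.

And where does the step end? Its end point comes with a -45.3 kcal/mol reaction energy in enthalpy between the minima at the two ends of the path at ωB97M-V/def2-TZVP//B3LYP-D3(BJ)/def2-SVP in the gas phase.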